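`[C@H:2]1([CH2:1][N:5]([CH2:4][CH2:9][N:7]1[c:3]1cc(Cl)c(Cl)c[cH:6]1)S(=O)(F)=O)[C:8](=O)NCc1cccs1`

The part that moves is the ring C2-C1-N5-C4-C9-N7 of this molecule: `[C@H:2]1([CH2:1][N:5]([CH2:4][CH2:9][N:7]1[c:3]1cc(Cl)c(Cl)c[cH:6]1)S(=O)(F)=O)[C:8](=O)NCc1cccs1` N5 carries the fluorosulfonyl group and N7 carries the dichlorophenyl ring, at opposite corners of the ring. C2 sits next to N7 and bears the carboxamide through C8, with a thienylmethyl arm on the amide nitrogen. What happens here is a piperazine ring leaving its chair. The chair is the one in which C8 on C2 is equatorial. The neural network potential OrbMol v2 provided both energies and geometries.

The forecaster started from the bare parent ring, where leaving the chair passes a half-chair-like crest and the twist-boat sits well above the chair, and judged this type of ring somewhat softer than cyclohexane, because torsions about the carbon-nitrogen bonds cost less. N7 was taken to flatten as its lone pair conjugated with the dichlorophenyl ring, pushing the aryl group into the plane of the carboxamide at C2, where C8 clashed with C3 and the ortho hydrogen on C6. The starting chair therefore already held strain, the forecaster reasoned, and twisting about the C2-N7 bond eased it, lowering both the crest and the end point. At N5 the strongly withdrawing fluorosulfonyl group left the centre only mildly pyramidal, which made ring torsions there easy and took a little more off the crest. In the gas phase the amide hydrogen might reach a sulfonyl oxygen across the ring in the twist-boat, a modest gain that the constrained path perhaps did not fully capture. Overall the forecaster settled on a barrier a little below the parent value and a twist-boat moderately above the chair.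

Now the calculation. The ring begins as a chair and ends as a twist-boat. Gas-phase electronic energy is meant, measured from the starting form. The step carries a barrier of 7.5 kcal/mol. The path was followed from a single initial conformer. The forecast of 9.0 kcal/mol for the barrier proved 1.5 kcal/mol too high. The step ends 4.1 kcal/mol above its start. The guess for end minus start, 4.5 kcal/mol, ended up 0.4 kcal/mol too high. That leaves 3.4 kcal/mol for the reverse step. Now the ring nitrogens, one after the other. The angle sum at N5 goes from about 350° in the chair to 359° at the saddle point and to about 355° in the twist-boat. The sum of the three bond angles at N7 reads 344° at the transition state, against about 350° in the chair and about 355° in the twist-boat. A line on method belongs here. The potential imitates ωB97M-V in def2-TZVPD. The tilt about N7-C3, counted from flat, is about 10° at the saddle point. This is the first leg of a ring inversion; the way on to the other chair was not computed.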